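`N[CH:9]([NH2:7])[CH2:5][CH:4]=O`

Start with the ring of four reacting atoms at the saddle point of this step, N7, C4, C5 and C9, and with the reaction as drawn: `N[CH:9]([NH2:7])[CH2:5][CH:4]=O>>N[CH:9]=[CH2:5].O=[CH:4][NH2:7]`. The steps of one class all share one pattern of changing bonds between the same elements; in this step a carbon-nitrogen bond forms, a carbon-carbon bond breaks, a carbon-nitrogen bond breaks and a carbon-carbon single bond becomes a double bond; the members are steps that start from one molecule, taken from two public data sets and computed anew. Membership goes by the changing bonds and by which of them share an atom, not by what else the molecule bears; the largest member has 10 non-hydrogen atoms. What do you have at the start? One molecule, an aldehyde on a chain of three carbons. C4 is the aldehyde carbon: it carries a double bond to oxygen and one hydrogen. C5, the methylene group, stands between C4 and C9 and carries two hydrogens. C9 is the other end of the chain, with one hydrogen and two amino groups on it. One of those amino groups has the nitrogen N7; the other has a nitrogen with no label. Which bonds change? Look at N7: the C9-N7 bond breaks and the N7-C4 bond forms. And at C5? The C5-C4 bond breaks, and C9-C5 rises to a double bond. What do you hold at the end? Two molecules. One is formamide, `[NH2:7][CH:4]=O`, where N7, with its two hydrogens, is the new amino group on C4. The other is vinylamine, `[CH2:5]=[CH:9]N`, an alkene whose C9 bears the unlabelled amino group. Both barriers count from the minimum at the reactant end of the path, at B3LYP-D3(BJ)/def2-SVP in the gas phase, with geometries and harmonic frequencies of that level; in this class one molecule passes through the saddle point. To the electronic barrier is added the change in zero-point energy, the energy that a molecule's vibrations keep even at absolute zero. This step's barrier: 43.7 kcal/mol in electronic energy, 42.6 kcal/mol with zero-point energy; the correction is -1.1 kcal/mol. 387 of this class's steps give a median correction of -2.6 kcal/mol; their middle four fifths span -3.4 kcal/mol to -1.6 kcal/mol; the step told here lies over that range. An estimate for a further step of the class: its electronic barrier with 2.6 kcal/mol taken off, give or take 1.0 kcal/mol; at least four counted steps in five bear that out. Here: 41.1 kcal/mol with the median correction, 42.6 kcal/mol by the calculation: 1.5 kcal/mol apart, outside the margin.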